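On the left of `Fc1ccc([NH2+:3][BH3-:7])cc1.C/[CH:8]=[N:4]/C>>Fc1ccc([NH:3][BH2:7])cc1.C[CH2:8][NH:4]C`, N3 carries a fluorophenyl ring with the fluorine para to it, two hydrogens, H3 among them, and the boron B7. B7 carries three hydrogens, H7 among them. N3 has a formal positive charge and B7 a formal negative charge. In the other molecule, C8 bears a methyl group and one hydrogen, N4 bears a methyl group, and C8-N4 is drawn as a double bond.

As drawn, from left to right, this step is a transfer of two hydrogens from an amine borane to an imine.

H7 goes from B7 to C8, and H3 goes from N3 to N4. B7-H7 breaks. H3-N3 breaks. H7-C8 forms. H3-N4 forms. C8-N4 drops to a single bond. On the right, N3 holds its ring, one hydrogen and B7, B7 holds two hydrogens, and the formal charges are gone. N4 now holds a methyl group, the former H3 and C8.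

How high does this step climb, and what is the climb counted from? Energies are given in electronic energy at ωB97M-V/def2-TZVP//B3LYP-D3(BJ)/def2-SVP in the gas phase, unless something else is named, and a barrier is counted from the separated molecules. In the calculation, the saddle point carries a barrier in electronic energy above the separated molecules at ωB97M-V/def2-TZVP//B3LYP-D3(BJ)/def2-SVP in the gas phase that comes to 9.9 kcal/mol.

Is that the only possible starting point? The two partners also form a complex, and this minimum at the reactant end of the path is a zero of its own. The same saddle point also carries a barrier in electronic energy above the complex of the two partners at ωB97M-V/def2-TZVP//B3LYP-D3(BJ)/def2-SVP in the gas phase that comes to 21.8 kcal/mol.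

How far apart do the two zeros lie? Counted from the complex of the two partners the barrier in electronic energy at B3LYP-D3(BJ)/def2-SVP in the gas phase is 16.1 kcal/mol higher than counted from the separated molecules. The depth of the complex is no sharp number here: in a double-zeta basis close partners borrow each other's basis functions, and that lowers both the complex and the transition state by a few kcal/mol against the separated molecules.

What becomes of the barrier when the geometries stay and the level of theory is exchanged? On the geometries optimised at B3LYP-D3(BJ)/def2-SVP, the saddle point's and those of the minima on both sides, the barrier in electronic energy above the separated molecules in the gas phase comes to 2.2 kcal/mol at B3LYP-D3(BJ)/def2-SVP, 4.4 kcal/mol at B3LYP-D3(BJ)/6-31G(d), 9.5 kcal/mol at M06-2X/def2-TZVP, 6.9 kcal/mol at ωB97X-D/6-311+G(d,p) and 9.9 kcal/mol at ωB97M-V/def2-TZVP.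

Each of these values can also be set against the level that produced the geometries. Take the comparisons one at a time. In electronic energy in the gas phase, the change from B3LYP-D3(BJ)/def2-SVP to B3LYP-D3(BJ)/6-31G(d)//B3LYP-D3(BJ)/def2-SVP raises the barrier, counted from the separated molecules, by 2.2 kcal/mol. Next, in electronic energy in the gas phase, the change from B3LYP-D3(BJ)/def2-SVP to ωB97X-D/6-311+G(d,p)//B3LYP-D3(BJ)/def2-SVP raises the barrier, counted from the separated molecules, by 4.6 kcal/mol. Then, in electronic energy in the gas phase, the change from B3LYP-D3(BJ)/def2-SVP to M06-2X/def2-TZVP//B3LYP-D3(BJ)/def2-SVP raises the barrier, counted from the separated molecules, by 7.2 kcal/mol.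

Where does the path end, once both hydrogens have moved and the two products stand at the far side of the saddle point?

The step has a reaction energy in electronic energy between the minima at the two ends of the path at ωB97M-V/def2-TZVP//B3LYP-D3(BJ)/def2-SVP in the gas phase that comes to -22.5 kcal/mol.

The path shows a reaction energy in electronic energy between the minima at the two ends of the path at B3LYP-D3(BJ)/def2-SVP in the gas phase that comes to -21.5 kcal/mol.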